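`C1CC[S:5]C1.c1ccc([CH2:1][F:7])cc1`

C1 is a methylene carbon bonded to a phenyl ring and to F7. The sulfide partner is a saturated ring of five atoms. S5 is the one sulfur of that ring, bonded to two ring carbons. The reaction as drawn is `C1CC[S:5]C1.c1ccc([CH2:1][F:7])cc1>>c1ccc([CH2:1][S+:5]2CCCC2)cc1.[F-:7]`. As drawn, from left to right, this step is a bimolecular alkylation of a sulfide by an alkyl halide to a sulfonium salt. The S5-C1 bond forms and C1-F7 breaks, and no bond of either ring changes. The drawn products carry formal charges: a positive sulfur S5 and a fluoride F7.

From the structures one would expect S5 to attack C1 opposite F7. One would expect the C1-F7 bond to lengthen as S5-C1 forms. The forecaster reasoned that the carbon-fluorine bond was strong and that fluoride was a poor leaving group. That weakness should push the transition state late and should raise the barrier. The forecaster argued that a charge-separated ion pair would lie above the neutral complex in electronic energy, and it reasoned that this again would place the transition state late. The forecaster pictured the sulfur coming close before the carbon-fluorine bond responded. It concluded that S5-C1 would change before C1-F7. The forecaster thought the phenyl ring would help C1 carry positive charge in the transition state. It expected one transition state with no intermediate, and it expected the path to run in one stage. The forecaster judged the barrier from the benzylic carbon, a moderate sulfur nucleophile and fluoride as the leaving group.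

Turning to the calculation, energies are given in electronic energy at B3LYP-D3(BJ)/ma-def2-SVP (with p functions on hydrogen) in a conductor-like polarizable continuum model of acetonitrile, unless something else is named, and a barrier is counted from the complex of the two partners; the geometries were optimised in that medium too. Bond orders are Wiberg bond orders in the IAO basis. The reading of the path starts with the distances from C1 to S5 and to F7. 27% into the stretch of the path in which the bonds change, the electronic energy at B3LYP-D3(BJ)/ma-def2-SVP (with p functions on hydrogen) in a conductor-like polarizable continuum model of acetonitrile stands at 17.1 kcal/mol above the complex of the two partners; S5-C1 is 2.69 Å long (bond order 0.16), C1-F7 is 1.78 Å long (0.54).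

Where does the transition state lie? The transition state lies at 59% of the stretch of the path in which the bonds change. The blind forecast that the transition state would be late holds: judged by how far the bond changes have come, the transition state is late.

How high is that transition state? The climb comes out as a 23.9 kcal/mol barrier in electronic energy above the complex of the two partners at B3LYP-D3(BJ)/ma-def2-SVP (with p functions on hydrogen) in a conductor-like polarizable continuum model of acetonitrile. Beside it stands a 34.5 kcal/mol barrier in electronic energy above the complex of the two partners at ωB97M-V/def2-TZVP//B3LYP-D3(BJ)/ma-def2-SVP (with p functions on hydrogen) in a conductor-like polarizable continuum model of acetonitrile. On the height, the blind forecast of 32.0 kcal/mol for the barrier in electronic energy above the complex of the two partners at B3LYP-D3(BJ)/ma-def2-SVP (with p functions on hydrogen) in a conductor-like polarizable continuum model of acetonitrile came out 8.1 kcal/mol too high.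

Do S5-C1 and C1-F7 change together or one after the other? The blind forecast that S5-C1 would change before C1-F7 along the path has the numbers leaning against it: the bond orders put C1-F7 ahead, though not by enough on every measure for a firm call.

The form of the whole profile is the next matter. The forecast that the path would run in one stage holds: the path runs in one stage.

Then S5-C1 and C1-F7 come up once more. 97% into the stretch of the path in which the bonds change, the electronic energy at B3LYP-D3(BJ)/ma-def2-SVP (with p functions on hydrogen) in a conductor-like polarizable continuum model of acetonitrile stands at 17.5 kcal/mol above the complex of the two partners; S5-C1 is 2.02 Å long (bond order 0.82), C1-F7 is 2.51 Å long (0.04). The point at 97% of that stretch is not the path's end: its energy stands 9.0 kcal/mol above the minimum at the product end of the path. The calculation gives an 8.5 kcal/mol reaction energy in electronic energy between the minima at the two ends of the path at B3LYP-D3(BJ)/ma-def2-SVP (with p functions on hydrogen) in a conductor-like polarizable continuum model of acetonitrile.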